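The ring in which the bonds change holds five atoms, and the labels in `CC[CH:3]=[N+:7]=[N-:4].C1CC1[C:1]#[CH:9]>>CC[C@@H:3]1[N:7]=[N:4][CH:9]=[C:1]1C1CC1` mark them: C3, N7 and N4 from one molecule, C1 and C9 from the other. This drawing is the cyclopropyl member. The chain of `CC[CH:3]=[N+:7]=[N-:4]` runs from C3 through N7 to N4, with a positive formal charge on N7 and a negative one on N4. The other molecule, `C1CC1[C:1]#[CH:9]`, brings the triple bond between C1 and C9.

Which bonds change around this ring? Two bonds form, C3-C1 and N4-C9: carbon joins carbon on one side of the ring, and nitrogen joins carbon on the other. As drawn, no bond breaks. The product is `CC[C@@H:3]1[N:7]=[N:4][CH:9]=[C:1]1C1CC1`. In it, C3 is a ring carbon bearing the ethyl group and one hydrogen, N7 and N4 are joined by a double bond, and C1 and C9 are joined by another. C3-N7 drops to a single bond, and C1-C9 goes from triple to double.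

What differs from member to member? One molecule is the same in all six, with C3 at its carbon end. The other carries a different group on C1. The six partners, in turn, are `[CH:9]#[C:1]C1CC1`, `[CH:9]#[C:1]C(C)C`, `[CH:9]#[C:1]C`, `[CH:9]#[C:1]OCC`, `[CH:9]#[C:1]OC` and `[CH:9]#[C:1]COC`: cyclopropyl, isopropyl, methyl, ethoxy, methoxy and methoxymethyl. The group sits directly on a reacting atom. C1 is the carbon that receives the new bond from C3, while C9, at the other end of the triple bond, bears a hydrogen in every member and receives the new bond from N4.

How do the six fall into groups as drawn? In the ethoxy and methoxy members an oxygen is bound directly to C1, and these two groups differ by one carbon beyond that oxygen. In the methoxymethyl member a carbon stands between C1 and the oxygen. In the cyclopropyl and isopropyl members the carbon bound to C1 carries two other carbons, and in the methyl member that carbon carries hydrogens alone. The reacting atoms form a ring of five atoms at the transition state in all six members.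

How high is the climb to that transition state in each group? The setting, unless another is named: electronic energy, ωB97M-V/def2-TZVP//B3LYP-D3(BJ)/def2-SVP, the gas phase, with a barrier measured from the separated molecules. For the two members with oxygen bound to C1, the calculation finds that the lowest barriers in electronic energy above the separated molecules at ωB97M-V/def2-TZVP//B3LYP-D3(BJ)/def2-SVP in the gas phase in the series are about the same: 11.9 kcal/mol for the methoxy member and 12.3 kcal/mol for the ethoxy member. With a carbon between C1 and the oxygen, the computed result is a barrier of 13.6 kcal/mol in electronic energy above the separated molecules at ωB97M-V/def2-TZVP//B3LYP-D3(BJ)/def2-SVP in the gas phase for the methoxymethyl member. For the two groups whose carbon on C1 carries two other carbons, the barrier in electronic energy above the separated molecules at ωB97M-V/def2-TZVP//B3LYP-D3(BJ)/def2-SVP in the gas phase for the cyclopropyl member, 15.2 kcal/mol, and that for the isopropyl member, 15.8 kcal/mol, are about the same. The methyl group comes out with a barrier of 16.6 kcal/mol in electronic energy above the separated molecules at ωB97M-V/def2-TZVP//B3LYP-D3(BJ)/def2-SVP in the gas phase for the methyl member. The six members span a range of 4.7 kcal/mol between the lowest and the highest value of the barrier in electronic energy above the separated molecules at ωB97M-V/def2-TZVP//B3LYP-D3(BJ)/def2-SVP in the gas phase in the series. And with the energies of the method that supplied the geometries? There the series shows a range of 4.5 kcal/mol between the lowest and the highest value of the barrier in electronic energy above the separated molecules at B3LYP-D3(BJ)/def2-SVP in the gas phase in the series.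

Which other quantity changes from member to member along with these barriers? One place to look is the transition state itself, and how far the two new bonds have come there. By bond order is meant the Wiberg bond order in the IAO basis, at B3LYP-D3(BJ)/def2-SVP. Where does the saddle point lie on the path? The transition state is early in all six members.

How far have the two new bonds come with oxygen on C1? In the calculation, C3-C1 stands at 28% of its change in bond order at the transition state of the methoxy member, and N4-C9 stands at 18% of its change in bond order. For a carbon group on C1, take the methyl partner: C3-C1 stands at 29% of its change in bond order at the transition state of the methyl member, and N4-C9 stands at 23% of its change in bond order.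

How evenly do the two bonds change across all six? In rising order of the synchronicity at the transition state: the methoxy member, 0.78, and the ethoxy member, 0.79, about the same; the cyclopropyl member, 0.88, and the isopropyl member, 0.89, and the methyl member, 0.89, and the methoxymethyl member, 0.90, about the same.

One quantity remains, and it belongs to the two ends of the path: the energy of the closed ring against the two separate molecules. In rising order of the reaction energy in electronic energy between the separate, relaxed molecules of the two sides at ωB97M-V/def2-TZVP//B3LYP-D3(BJ)/def2-SVP in the gas phase: the methoxy member, -69.0 kcal/mol, and the ethoxy member, -68.9 kcal/mol, about the same; the methoxymethyl member, -60.3 kcal/mol; the isopropyl member, -59.1 kcal/mol, and the cyclopropyl member, -59.0 kcal/mol, and the methyl member, -58.1 kcal/mol, about the same. Does the reaction energy go along with the barrier here? Among the six members, in every pair that differs in both, the lower barrier in electronic energy above the separated molecules at ωB97M-V/def2-TZVP//B3LYP-D3(BJ)/def2-SVP in the gas phase goes with the lower reaction energy between the separate, relaxed molecules of the two sides; in one further pair the barrier differs though the reaction energy does not.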